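Take the step `CC(=O)OC[S@@:3](=O)[O:2][CH2:6][C:8]#[CH:5]>>CC(=O)OC[S@:3](=O)([CH:5]=[C:8]=[CH2:6])=[O:2]` and ask what has to change: C5-S3 has to form and C6-O2 has to break. The step drawn here, read from left to right, is a [2,3] rearrangement of a propargyl sulfinate to an allenyl sulfone. Read off the two drawings, O2 stays on sulfur throughout and leaves the carbon chain, and O2-S3 rises to a double bond. The carbon that S3 picks up in exchange is C5, the alkyne end of the chain. C8-C6 rises to a double bond, while C5-C8 is drawn triple on the left and double on the right. The ester-bearing chain on S3 is drawn alike on both sides. At the transition state S3, O2, C6, C8 and C5 form a ring of five atoms.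

What has to be known before anyone quotes a barrier for this? How high is the saddle point, counted from where, and by which method? And where does the step end up in energy?

Before any number, one thing has to be fixed: the setting, unless another is named: electronic energy, ωB97M-V/def2-TZVP//B3LYP-D3(BJ)/def2-SVP, the gas phase, with a barrier measured from the reactant at its lowest located minimum. The calculation places the saddle point at a 26.9 kcal/mol barrier in electronic energy above the reactant at its lowest located minimum at ωB97M-V/def2-TZVP//B3LYP-D3(BJ)/def2-SVP in the gas phase.

The reactant is one molecule, so the count has no pair of partners to start from. A zero still has to be named. What if the count begins at the point where the path itself begins? From there the optimised structures give a 27.2 kcal/mol barrier in electronic energy above the minimum at the reactant end of the path at ωB97M-V/def2-TZVP//B3LYP-D3(BJ)/def2-SVP in the gas phase.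

The next thing to test is the method behind the energy. With the saddle point and the minima on both sides kept as optimised at B3LYP-D3(BJ)/def2-SVP, the barrier in electronic energy above the reactant at its lowest located minimum in the gas phase comes to 33.6 kcal/mol at B3LYP-D3(BJ)/def2-SVP, 29.9 kcal/mol at B3LYP-D3(BJ)/6-31G(d), 28.9 kcal/mol at PBE0-D3(BJ)/def2-SVP, 32.2 kcal/mol at ωB97X-D/6-311+G(d,p) and 26.9 kcal/mol at ωB97M-V/def2-TZVP.

How far does each of three methods stand from the level of the geometries? With B3LYP-D3(BJ)/def2-SVP as the reference, B3LYP-D3(BJ)/6-31G(d)//B3LYP-D3(BJ)/def2-SVP gives a barrier, counted from the reactant at its lowest located minimum, that is 3.7 kcal/mol lower, in electronic energy in the gas phase. Likewise, with B3LYP-D3(BJ)/def2-SVP as the reference, PBE0-D3(BJ)/def2-SVP//B3LYP-D3(BJ)/def2-SVP gives a barrier, counted from the reactant at its lowest located minimum, that is 4.7 kcal/mol lower, in electronic energy in the gas phase. And with B3LYP-D3(BJ)/def2-SVP as the reference, ωB97X-D/6-311+G(d,p)//B3LYP-D3(BJ)/def2-SVP gives a barrier, counted from the reactant at its lowest located minimum, that is 1.4 kcal/mol lower, in electronic energy in the gas phase.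

Where does the step lead, then? The step shows a reaction energy of -13.7 kcal/mol in electronic energy between the minima at the two ends of the path at ωB97M-V/def2-TZVP//B3LYP-D3(BJ)/def2-SVP in the gas phase. The path shows a reaction energy of -0.4 kcal/mol in electronic energy between the minima at the two ends of the path at B3LYP-D3(BJ)/def2-SVP in the gas phase.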